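`CC(C)/[CH:6]=[S+:3]/[O-:5].c1coc([CH:2]=[CH2:1])n1`

Look with me at the ring of five atoms in which the bonds change at the saddle point: C6, S3, O5, C1 and C2. Its shape at that point is exo. Take the reaction as drawn, with those labels on it: `CC(C)/[CH:6]=[S+:3]/[O-:5].c1coc([CH:2]=[CH2:1])n1>>CC(C)[C@@H:6]1[S:3][O:5][CH2:1][C@H:2]1c1ncco1`. As drawn, from left to right, this step is a 1,3-dipolar cycloaddition of a sulfine (a thiocarbonyl oxide) to an alkene.

Where do these five atoms come from? Three of them, C6, S3 and O5, belong to the sulfine, `CC(C)/[CH:6]=[S+:3]/[O-:5]`. C6 carries one hydrogen and an isopropyl group, and a double bond joins it to S3. S3 bears a formal positive charge. O5 is joined to S3 by a single line and bears a formal negative charge. The other two atoms, C1 and C2, belong to the alkene, `[CH2:1]=[CH:2]c1ncco1`. C1 is a methylene end with its two hydrogens. C2 carries one hydrogen and the oxazole ring.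

And what stands next to C2? The oxazole is attached through its carbon between the ring oxygen and the ring nitrogen, so that carbon is the neighbour of C2. The neighbour of C6 is the central carbon of the isopropyl group, with its two methyl groups.

Which bonds form? Two of them: C6-C2 and O5-C1. The carbon end of the sulfine meets the carbon that bears the oxazole, and the oxygen end meets the methylene end. What happens to the double bonds? C6-S3 drops to a single bond, and C2-C1 drops to a single bond. S3-O5 is drawn with a single line on both sides.

Now read the product, `CC(C)[C@@H:6]1[S:3][O:5][CH2:1][C@H:2]1c1ncco1`. Go round its ring from C6 to S3, on to O5, to C1, to C2 and back to C6. The sulfur sits between C6 and O5, and every atom is drawn neutral. The isopropyl group stays on C6, the oxazole stays on C2, and the two carbons that bear them are now neighbours. Both C6 and C2 are drawn with a defined configuration.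

A bond's progress is the share made of its change in Wiberg bond order from end to end of the path; the energies, electronic, in the gas phase, at B3LYP-D3(BJ)/def2-SVP, count from the complex of the two partners. This step's barrier is 15.1 kcal/mol and its reaction energy -30.6 kcal/mol. The saddle point in numbers: C6-C2 2.33 Å (bond order 0.32) and O5-C1 1.98 Å (bond order 0.43). At the saddle point the two forming bonds have come 38% of their way on the mean; its class, 299 steps computed alike, has a median of 37%, with eight of ten from 33% to 39%: this step lies at the upper edge of that span, within a point of its end. Cut in two at their median reaction energy, -30.6 kcal/mol, these steps part so: the more downhill half has its saddle points at a median of 36%, the other half at 38%: in this class the bonds have come less far at the saddle points of the more downhill steps; this step is of the more downhill half. Three classes, computed alike and ordered by their median reaction energies, each with that median and, behind it, the median of how far the bonds have come at its saddle points: a retro-Diels-Alder loss of dinitrogen from a 3,6-dihydropyridazine to a diene, 274 steps: -31.5 kcal/mol, 38%; this step's class, 299 steps: -30.6 kcal/mol, 37%; a [2+2] cycloreversion of a beta-lactam to an alkene and an isocyanate, 34 steps: +13.8 kcal/mol, 66%. A next step of this step's class has 4 points to allow for around the class's median: eight of ten or more of its steps keep within that; less far the more downhill that next step is. The def2-SVP basis is too small for the bonds of oxidised sulfur. On the same geometries the more reliable ωB97M-V/def2-TZVP gives this step a barrier of 23.6 kcal/mol and a reaction energy of -26.4 kcal/mol. At ωB97M-V/def2-TZVP the median reaction energy for this step's class would be about -27 kcal/mol in place of -30.6 kcal/mol.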